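The step as drawn is `O=C1CC[N+:1](=[CH2:6])[N-:7]1.Fc1cc(F)cc(C[C:3]#[CH:8])c1>>O=C1CC[N:1]2[CH2:6][C:3](Cc3cc(F)cc(F)c3)=[CH:8][N:7]12`. On the left-hand molecule, C6 is a plain methylene end, double-bonded to the positively charged N1. N7 carries the negative charge and stands next to the carbonyl carbon. That molecule is built on a five-membered ring. On the right-hand molecule, C8 is the terminal alkyne carbon with its one hydrogen, and C3 carries a methylene group that links it to the difluorophenyl ring. Two bonds form, C6-C3 and N7-C8, while C6-N1 drops to a single bond and C3-C8 drops to a double bond.

The step drawn here, read from left to right, is a 1,3-dipolar cycloaddition of an azomethine imine to an alkyne.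

The forecaster reasoned that the azomethine imine should be fairly reactive because its charges are not much spread out, a mistaken premise, since the negative charge on N7 is delocalised into the neighbouring carbonyl group. It thought the methylene group should insulate the difluorophenyl ring, so that the ring would hardly change the barrier. The forecaster argued that pi bonds should be traded for sigma bonds and that the charged molecule should collapse into a neutral framework. It concluded that the reaction energy should be negative.

For the numbers that come now, the level is ωB97M-V/def2-TZVP//B3LYP-D3(BJ)/def2-SVP in the gas phase, the energies are given in electronic energy and a barrier is counted from the separated molecules, unless something else is named. The calculation finds a barrier that comes to 9.4 kcal/mol above the separated molecules, in electronic energy at ωB97M-V/def2-TZVP//B3LYP-D3(BJ)/def2-SVP in the gas phase. The blind forecast of 17.0 kcal/mol for the barrier in electronic energy above the separated molecules at ωB97M-V/def2-TZVP//B3LYP-D3(BJ)/def2-SVP in the gas phase lies 7.6 kcal/mol over the calculated value.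

The same saddle point can be quoted in other kinds of energy. With the zero-point term included, the figure is a barrier that comes to 10.9 kcal/mol above the separated molecules, in electronic energy with zero-point energy at ωB97M-V/def2-TZVP//B3LYP-D3(BJ)/def2-SVP in the gas phase. Enthalpy gives a barrier that comes to 10.3 kcal/mol above the separated molecules, in enthalpy at ωB97M-V/def2-TZVP//B3LYP-D3(BJ)/def2-SVP in the gas phase. The free energy entry reads as a barrier that comes to 24.3 kcal/mol above the separated molecules, in free energy (harmonic, 1 atm) at ωB97M-V/def2-TZVP//B3LYP-D3(BJ)/def2-SVP in the gas phase.

The treatment of low modes after Grimme places each vibration's entropy between that of a harmonic oscillator and that of a free rotor, closer to the rotor the softer the vibration, and it leaves zero-point energy and enthalpy harmonic. This treatment gives a barrier that comes to 25.1 kcal/mol above the separated molecules, in free energy (low modes after Grimme, 1 atm) at ωB97M-V/def2-TZVP//B3LYP-D3(BJ)/def2-SVP in the gas phase. The other standard state then brings a barrier that comes to 22.4 kcal/mol above the separated molecules, in free energy (harmonic, 1 M) at ωB97M-V/def2-TZVP//B3LYP-D3(BJ)/def2-SVP in the gas phase. With both choices made, the step has a barrier that comes to 23.2 kcal/mol above the separated molecules, in free energy (low modes after Grimme, 1 M) at ωB97M-V/def2-TZVP//B3LYP-D3(BJ)/def2-SVP in the gas phase.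

Now the electronic method, with the geometries kept. One set of structures, the saddle point and the minima on both sides as optimised at B3LYP-D3(BJ)/def2-SVP, gives a barrier in electronic energy above the separated molecules in the gas phase of 5.0 kcal/mol at B3LYP-D3(BJ)/def2-SVP, 9.5 kcal/mol at B3LYP-D3(BJ)/def2-TZVP, 6.9 kcal/mol at ωB97X-D/def2-SVP and 9.4 kcal/mol at ωB97M-V/def2-TZVP. Staying with one functional, going from B3LYP-D3(BJ)/def2-SVP to B3LYP-D3(BJ)/def2-TZVP//B3LYP-D3(BJ)/def2-SVP, in electronic energy in the gas phase, raises the barrier, counted from the separated molecules, by 4.5 kcal/mol. Changing the functional on the same basis set, going from B3LYP-D3(BJ)/def2-SVP to ωB97X-D/def2-SVP//B3LYP-D3(BJ)/def2-SVP, in electronic energy in the gas phase, raises the barrier, counted from the separated molecules, by 1.9 kcal/mol.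

Solvent comes last: at B3LYP-D3(BJ)/def2-SVP, in electronic energy, a conductor-like polarizable continuum model of toluene in place of the gas phase raises the barrier, counted from the separated molecules, by 3.0 kcal/mol, and at B3LYP-D3(BJ)/def2-SVP, in electronic energy, the SMD (solvation model based on density) continuum model of toluene in place of the gas phase raises the barrier, counted from the separated molecules, by 2.8 kcal/mol. With the other medium, at B3LYP-D3(BJ)/def2-SVP, in electronic energy, a conductor-like polarizable continuum model of acetonitrile in place of the gas phase raises the barrier, counted from the separated molecules, by 5.6 kcal/mol, and at B3LYP-D3(BJ)/def2-SVP, in electronic energy, the SMD (solvation model based on density) continuum model of acetonitrile in place of the gas phase raises the barrier, counted from the separated molecules, by 5.2 kcal/mol.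

That leaves where the step leads. The path has a reaction energy that comes to -51.3 kcal/mol between the minima at the two ends of the path, in electronic energy at B3LYP-D3(BJ)/def2-SVP in the gas phase. The step shows a reaction energy that comes to -51.7 kcal/mol between the minima at the two ends of the path, in electronic energy at ωB97M-V/def2-TZVP//B3LYP-D3(BJ)/def2-SVP in the gas phase. It also carries a reaction energy that comes to -59.5 kcal/mol between the separate, relaxed molecules of the two sides, in electronic energy at ωB97M-V/def2-TZVP//B3LYP-D3(BJ)/def2-SVP in the gas phase. The blind forecast of -57.0 kcal/mol for the reaction energy in electronic energy between the separate, relaxed molecules of the two sides at ωB97M-V/def2-TZVP//B3LYP-D3(BJ)/def2-SVP in the gas phase lies 2.5 kcal/mol over the calculated value.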